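At the reactant end of the path two separate molecules lie side by side. One is `COC(=O)[C:8](C#N)=[N+:4]=[N-:1]`, in which C8 carries a methyl ester group and a cyano group and is joined through N4 to the terminal nitrogen N1; as drawn, N4 bears the positive and N1 the negative formal charge. The other is `C[Se][CH:2]=[CH2:5]`, an alkene whose carbon C2 holds a methylseleno group and whose other end, C5, is an unsubstituted methylene carbon. The product is `COC(=O)[C@:8]1(C#N)[N:4]=[N:1][CH2:5][C@H:2]1[Se]C`, a ring of five atoms made of C8, N4, N1, C5 and C2.

Reading the two drawings against each other gives the bookkeeping. C8-C2 forms and N1-C5 forms. C8-N4 drops to a single bond, and C2-C5 drops to a single bond. The substituted carbon of the alkene thus ends up beside the carbon that bears the ester and cyano groups, and the methylene end is joined to the terminal nitrogen. At the transition state the reacting atoms form a ring of five atoms, with the ester carbonyl group in the s-trans arrangement relative to the C8-N4 bond.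

Several things are left open by the drawings. How many stages does the path have? Where along it does the transition state lie? Which of the two new bonds has come further there? How high is the climb?

To speak of bonds that are only partly made, a measure is needed: the charges are IAO charges and the bond orders are of Wiberg's kind, in the IAO basis. Energies need a convention as well: the level is B3LYP-D3(BJ)/def2-SVP in the gas phase and the energies are given in electronic energy, unless something else is named; a barrier is counted from the complex of the two partners. On the number of stages, the path has a single stage.

The place to look on the way up is the pair of gaps between the ends of the two molecules, from C8 to C2 and from N1 to C5. In the calculation, 24% into the stretch of the path in which the bonds change, the electronic energy at B3LYP-D3(BJ)/def2-SVP in the gas phase stands at 18.7 kcal/mol above the complex of the two partners; C8-C2 is 2.59 Å long (bond order 0.12), N1-C5 is 2.19 Å long (0.23).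

Next comes the top of the path. According to the computed profile, the transition state comes at 44% of the stretch of the path in which the bonds change, and judged by how far the bond changes have come, the transition state is early. As for the two new bonds, at the transition state, N1-C5 is further along than C8-C2. Each bond also has its own midpoint on the path: N1-C5 reaches half of its change at 44% of the stretch of the path in which the bonds change, whereas C8-C2 reaches half of its change at 63% of that stretch.

The height of the saddle point is a barrier in electronic energy above the complex of the two partners at B3LYP-D3(BJ)/def2-SVP in the gas phase that comes to 22.4 kcal/mol. A single-point energy on the same geometry yields a barrier in electronic energy above the complex of the two partners at ωB97M-V/def2-TZVP//B3LYP-D3(BJ)/def2-SVP in the gas phase that comes to 26.5 kcal/mol.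

Beyond the top, the same two contacts remain the thing to watch, now on the product side, where the ring of the product takes its shape. There, 77% into the stretch of the path in which the bonds change, the electronic energy at B3LYP-D3(BJ)/def2-SVP in the gas phase stands at 9.0 kcal/mol above the complex of the two partners; C8-C2 is 2.04 Å long (bond order 0.63), N1-C5 is 1.58 Å long (0.91).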